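The bonds that have to be made and broken stand between the named atoms of `O[C@@]12C[O:1][C@@H:2]1[CH2:9]2>>O[C@@]1([CH3:9])C[O+:1]=[C-:2]1`: C9-H2, C2-H2 and C9-C2. This step is classed by the bonds that change in it: a carbon-hydrogen bond forms, a carbon-carbon bond breaks, a carbon-hydrogen bond breaks and a carbon-oxygen single bond becomes a double bond; the other members are steps that start from one molecule, taken from two public data sets and computed anew, that share this pattern. The sorting looks at the changing bonds and at which of them share an atom, at nothing beyond in the molecule; the members hold up to 10 non-hydrogen atoms. The reactant `O[C@@]12C[O:1][C@@H:2]1[CH2:9]2` is a bicyclic alcohol in which a three-membered ring of carbon atoms and a four-membered ring holding O1 share one carbon-carbon bond. One end of that shared bond is C2, which bears H2, O1 and the methylene carbon C9. The other end is an unlabelled carbon that bears the hydroxyl group, C9 and a second methylene group, and this second methylene group is bonded to O1. In the step the C2-H2 bond breaks and the new C9-H2 bond forms. The C9-C2 bond breaks as well, which opens the three-membered ring, and C2-O1 rises to a double bond. At the saddle point C2, C9 and H2 form a three-membered ring, and O1 lies outside it. The product `[CH3:9][C@@]1(O)[C-:2]=[O+:1]C1` carries a new methyl group, made up of C9 and the former H2, on the hydroxyl-bearing carbon. Its C2 bears no hydrogen and a formal negative charge, and its O1 bears a formal positive charge. The two barriers are taken from the minimum at the reactant end of the path; one level serves throughout, B3LYP-D3(BJ)/def2-SVP in the gas phase, for geometries and harmonic frequencies too; in this class one molecule passes through the saddle point. Vibrations keep half a quantum each even at absolute zero: the zero-point energy; its change on the way to the saddle point goes into the barrier. -3.6 kcal/mol: that is the correction of this step, whose barrier is 54.5 kcal/mol in electronic energy and 50.9 kcal/mol with zero-point energy. 199 steps of the class are counted: their median correction is -4.3 kcal/mol, and four of five run from -5.3 kcal/mol to -3.2 kcal/mol; this step's correction lies inside that range. The rule to carry over: electronic barrier less 4.3 kcal/mol gives the barrier with zero-point energy, within 1.1 kcal/mol for at least four in five counted steps. The rule's answer for this step is 50.2 kcal/mol, the calculated barrier 50.9 kcal/mol; they part by 0.7 kcal/mol: inside the margin.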